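`N#CC[S@:9]([S:6][CH3:1])=[O:7]>>[CH2:1]=[S:6].N#CC[S:9][OH:7]`

`FC(F)(F)[S@:9]([S:6][CH3:1])=[O:7]>>[CH2:1]=[S:6].FC(F)(F)[S:9][OH:7]`

The two reactions shown share their class: either one, taken from left to right as drawn, is a syn elimination of a thiosulfinate over five centres, giving a thiocarbonyl compound and a sulfenic acid.

One group separates the two drawings: S9 carries a cyanomethyl group in the cyanomethyl member and a trifluoromethyl group in the trifluoromethyl member. The left-hand side of each reaction is one molecule, a thiosulfinate in which S9 is bonded to that group, to O7 and to S6, and S6 to the methyl carbon C1, which bears H1. The right-hand side is two molecules: a thiocarbonyl compound common to both members, made up of C1 and S6, and a sulfenic acid, in which S9 is bonded to the group and to O7, and O7 to H1. H1-O7 is a new bond; H1-C1 and S6-S9 are gone. C1-S6 rises to a double bond and S9-O7 drops to a single bond. On both sides the changed group sits on S9, directly on an atom whose bonds change.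

Gas phase and electronic energy are common to the four reaction energies; the structures of reactants and products were optimised once, at B3LYP-D3(BJ)/def2-SVP, and both levels use them; a difference of 1.0 kcal/mol or less is too close to call; above that, the lower reaction energy is the more negative or less positive one; one definition serves both members: right-hand side less left-hand side, taken between the separate, relaxed molecules of the two sides.

The cyanomethyl member has a reaction energy of 19.6 kcal/mol at B3LYP-D3(BJ)/def2-SVP, the trifluoromethyl member one of 16.6 kcal/mol, so that the trifluoromethyl member lies 3.0 kcal/mol lower.

At B3LYP-D3(BJ)/def2-TZVP the cyanomethyl member shows a reaction energy of 27.2 kcal/mol, the trifluoromethyl member one of 24.5 kcal/mol; the two differ by 2.7 kcal/mol, with the trifluoromethyl member the lower.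

Subtracting the cyanomethyl member's reaction energy from the trifluoromethyl member's gives the energy of a formal exchange: the trifluoromethyl member's reaction forwards, the cyanomethyl member's backwards.

The shifts from B3LYP-D3(BJ)/def2-SVP to B3LYP-D3(BJ)/def2-TZVP are +7.6 kcal/mol (the cyanomethyl member) and +7.9 kcal/mol (the trifluoromethyl member); the difference was -3.0 kcal/mol and becomes -2.7 kcal/mol: a change of 0.3 kcal/mol.

Within the class (82 counted pairs from 64 reactions), a reaction energy shifts by 7.2 kcal/mol in the median, a difference by 0.6 kcal/mol (sizes only); eight in ten differences change by 1.4 kcal/mol at most; for the 65 pairs that can be ranked at B3LYP-D3(BJ)/def2-SVP, the ranking at B3LYP-D3(BJ)/def2-TZVP is the same in 58, reversed in none and too close to call in 7; this pair was itself counted for the class.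

If a further pair from the class is to be judged, carry the difference at B3LYP-D3(BJ)/def2-SVP over unchanged; eight times out of ten the difference at B3LYP-D3(BJ)/def2-TZVP lies within 1.4 kcal/mol of that; of the 65 ranked pairs the ranking survives in 58; single reaction energies are shifted at least twice as much, 7.2 kcal/mol against 0.6 kcal/mol in the median; what is measured is the change of level, not the error of either level.

This pair's own difference changes by 0.3 kcal/mol between the two settings, within the rule's 1.4 kcal/mol; the trifluoromethyl member stays the lower member, at B3LYP-D3(BJ)/def2-SVP and at B3LYP-D3(BJ)/def2-TZVP.

How often such an estimate holds was counted on some computed cases of the class; for further cases it may hold less often.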